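Which bonds have to be made and broken in `O=[C:7]=[CH2:2].CC(C)(C(F)(F)F)[C:3]#[CH:1]>>CC(C)(C(F)(F)F)[C:3]1=[CH:1][C:7](=O)[CH2:2]1`, and what does each reacting atom carry on either side of the arrow?

C2-C3 and C7-C1 have to be made, two new carbon-carbon bonds. C2-C7 drops to a single bond and the triple bond C1-C3 becomes a double bond, so neither of these two is lost outright. The step drawn here, read from left to right, is a [2+2] cycloaddition of a ketene with an alkyne to a cyclobutenone.

The ketene `[CH2:2]=[C:7]=O` is the unsubstituted parent, a chain of three heavy atoms: oxygen, C7 and C2. C7 is doubly bonded to both of its neighbours and carries nothing else, while C2 is a methylene end with two hydrogens. The alkyne `[CH:1]#[C:3]C(C)(C)C(F)(F)F` is a terminal one. Its end carbon C1 bears one hydrogen, and C3 bears a quaternary carbon that carries two methyl groups and a trifluoromethyl group. The bonds of this substituent stay as drawn on both sides of the arrow.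

The drawn pairing joins the methylene end C2 to the substituted alkyne carbon C3, and the oxygen-bearing carbon C7 to the terminal alkyne carbon C1. The product `CC(C)([C:3]1=[CH:1][C:7](=O)[CH2:2]1)C(F)(F)F` has a new four-membered ring of carbon atoms, closed by these two bonds. C7 is now a ring carbonyl carbon, C2 is a ring methylene, and the ring double bond C1-C3 has the hydrogen on C1 and the quaternary substituent on C3.

Gas phase, electronic energies, barriers from the separated molecules; the geometries come from B3LYP-D3(BJ)/def2-SVP. This step's barrier is 22.6 kcal/mol at B3LYP-D3(BJ)/def2-SVP and 25.6 kcal/mol at B3LYP-D3(BJ)/def2-TZVP: it moves by +3.0 kcal/mol. Over 33 steps of the class, computed alike, that change has a median of +2.9 kcal/mol; its middle eight tenths run from +2.2 kcal/mol to +3.8 kcal/mol: this step lies inside that span. A next step of this class computed alike: its barrier at B3LYP-D3(BJ)/def2-SVP plus the class's median, give or take 0.9 kcal/mol, is what to expect at B3LYP-D3(BJ)/def2-TZVP: it held in eight of ten or more of these steps. For this step too the sum came within the allowance: 25.5 kcal/mol, 0.1 kcal/mol from its barrier at B3LYP-D3(BJ)/def2-TZVP; without the median added the miss is 3.0 kcal/mol; this step is itself among the 33 steps counted.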